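On the left of `N#CC[CH2:1][C:7](=O)[N:8]=[N+:6]=[N-:4]>>N#CC[CH2:1][N:8]=[C:7]=O.[N:6]#[N:4]`, C7 carries a doubly bonded oxygen and has two further neighbours. One is the methylene carbon C1, which leads through another methylene carbon to the cyano group. The other is N8, the end of the azide chain, with N6 in the middle and N4 at the outer end. On the right, C1 is bonded to N8, and N6 and N4 have left as a molecule of nitrogen. Read from the two sides, C1-N8 forms, C1-C7 and N8-N6 break, C7-N8 rises to a double bond, and N6-N4 rises to a triple bond. As drawn, from left to right, this step is a Curtius rearrangement.

One saddle point separates these two sides. How high is its barrier, and what becomes of that figure when the starting point, the level of theory or the medium is changed? A figure needs its convention, and here the level is ωB97M-V/def2-TZVP//B3LYP-D3(BJ)/def2-SVP in the gas phase and the energies are given in electronic energy, unless something else is named; a barrier is counted from the reactant at its lowest located minimum. The calculation finds a 28.3 kcal/mol barrier in electronic energy above the reactant at its lowest located minimum at ωB97M-V/def2-TZVP//B3LYP-D3(BJ)/def2-SVP in the gas phase.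

This step has one reactant molecule, so there are no two partners to separate. The end of the path is still a starting point of its own, as the minimum reached from the saddle point need not be the lowest minimum of the reactant. The path itself yields a 28.3 kcal/mol barrier in electronic energy above the minimum at the reactant end of the path at ωB97M-V/def2-TZVP//B3LYP-D3(BJ)/def2-SVP in the gas phase.

Next comes the level of theory, with the geometries held fixed. On the geometries optimised at B3LYP-D3(BJ)/def2-SVP, the saddle point's and those of the minima on both sides, the barrier in electronic energy above the reactant at its lowest located minimum in the gas phase comes to 37.0 kcal/mol at B3LYP-D3(BJ)/def2-SVP, 30.9 kcal/mol at M06-2X/6-311+G(d,p), 32.6 kcal/mol at ωB97X-D/6-311+G(d,p) and 28.3 kcal/mol at ωB97M-V/def2-TZVP. Two of these values can also be read as shifts from the level of the geometries. Set against B3LYP-D3(BJ)/def2-SVP, M06-2X/6-311+G(d,p)//B3LYP-D3(BJ)/def2-SVP lowers the barrier, counted from the reactant at its lowest located minimum, by 6.1 kcal/mol, both in electronic energy in the gas phase. Likewise, set against B3LYP-D3(BJ)/def2-SVP, ωB97X-D/6-311+G(d,p)//B3LYP-D3(BJ)/def2-SVP lowers the barrier, counted from the reactant at its lowest located minimum, by 4.4 kcal/mol, both in electronic energy in the gas phase.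

The medium comes last, with two continuum models for each of two solvents. Going from the gas phase to a conductor-like polarizable continuum model of acetonitrile at B3LYP-D3(BJ)/def2-SVP, in electronic energy, moves the barrier, counted from the reactant at its lowest located minimum, by 0.6 kcal/mol, which counts as about the same, and going from the gas phase to the SMD (solvation model based on density) continuum model of acetonitrile at B3LYP-D3(BJ)/def2-SVP, in electronic energy, moves the barrier, counted from the reactant at its lowest located minimum, by 0.1 kcal/mol, which counts as about the same. For the second solvent, going from the gas phase to a conductor-like polarizable continuum model of toluene at B3LYP-D3(BJ)/def2-SVP, in electronic energy, moves the barrier, counted from the reactant at its lowest located minimum, by 0.3 kcal/mol, which counts as about the same, and going from the gas phase to the SMD (solvation model based on density) continuum model of toluene at B3LYP-D3(BJ)/def2-SVP, in electronic energy, moves the barrier, counted from the reactant at its lowest located minimum, by 0.0 kcal/mol, which counts as about the same.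

Where does the step lead? Beyond the saddle point lie `N#CCCN=C=O` and `N#N`, and the calculation arrives at a -52.7 kcal/mol reaction energy in electronic energy between the minima at the two ends of the path at ωB97M-V/def2-TZVP//B3LYP-D3(BJ)/def2-SVP in the gas phase. The second figure for the same two ends of the path is a -45.0 kcal/mol reaction energy in electronic energy between the minima at the two ends of the path at B3LYP-D3(BJ)/def2-SVP in the gas phase.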